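The forecaster thought at once of a dipole closing a ring onto an alkene, with both new bonds made across one saddle point. Let us put the structures on the board before we follow that thought. We have `C[C:4]#[N+:7][O-:1].O=C1C=C(Cl)C(=O)[CH:5]=[CH:3]1>>C[C:4]1=[N:7][O:1][C@H:3]2C(=O)C=C(Cl)C(=O)[C@@H:5]12`, and partner A is `C[C:4]#[N+:7][O-:1]`, which bears O1, C4 and N7, and partner B is `O=C1[CH:3]=[CH:5]C(=O)C(Cl)=C1`, which bears C3 and C5. As drawn, partner A is a chain of methyl carbon, C4, N7 and O1, with the formal positive charge on N7 and the formal negative charge on O1. Partner B is a six-membered ring with two ketone groups, a chlorine on one of its double bonds, and two hydrogens on the other, C5-C3. C4-C5 forms and O1-C3 forms, so a new ring of C4, N7, O1, C3 and C5 is fused to the old one, and we end at `CC1=NO[C@H]2C(=O)C=C(Cl)C(=O)[C@@H]12`.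

Now the forecast. The forecaster reasoned that partner B would be hungry for electrons, since both alkene carbons stand next to a ketone group and the chlorine would pull as well. It reasoned that partner A would play the nucleophile toward that double bond, and that its two ends would not be equivalent. The forecaster judged the carbon end of partner A to be the more strongly bonding one, so the carbon-carbon contact should be the tighter of the two at the saddle point and the oxygen-carbon contact should still be the longer one. On the climb, the forecaster argued that an activated double bond and a small dipole should give a low barrier for a cycloaddition, with the methyl group expected to cost almost nothing. From a low barrier and a strongly exothermic ring closure the forecaster concluded that the saddle point should come early, with long forming bonds and partners expected to keep nearly their resting shapes.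

We turn to the calculation and begin with geometry. At the saddle point the reacting atoms form a ring of five atoms, and the optimised structure has a C4-C5 distance of 2.15 Å at the transition state. On that contact, the forecast of 2.20 Å for C4-C5 is 0.05 Å longer than the calculated value and counts as a hit. The other closing contact comes out as an O1-C3 distance of 2.21 Å. The forecast of 2.45 Å for O1-C3 is 0.24 Å longer than the calculated value. For scale, the same two contacts end as a C4-C5 distance of 1.53 Å at the product end of the path and an O1-C3 distance of 1.46 Å.

How far along are the bonds themselves? A word on terms: by bond order is meant the Wiberg bond order in the IAO basis, by charge the IAO charge, at B3LYP-D3(BJ)/def2-SVP. We find a C4-C5 bond order of 0.32 at the transition state and an O1-C3 bond order of 0.27. Put as a share of the whole change, C4-C5 has covered 34% of the way to its product bond order, and O1-C3 has covered 29% of the way to its product bond order. Inside the partners we read a C4-N7 bond order of 2.09, an N7-O1 bond order of 1.39 and a C5-C3 bond order of 1.49. As for where the saddle point lies on the way, the blind forecast that the transition state would be early holds: the transition state is early.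

Which way does charge move, and what does bending cost? In the calculation, partner A has given up 0.09 e of charge at the transition state. The frontier orbitals can be set beside that: the gap from the HOMO of partner B to the LUMO of partner A at B3LYP-D3(BJ)/def2-SVP, 8.5 eV, is larger than the gap from the HOMO of partner A to the LUMO of partner B at B3LYP-D3(BJ)/def2-SVP, 3.0 eV.

Now we need energies, and a convention for them: unless something else is named, an energy here is an electronic energy at ωB97M-V/def2-TZVP on geometries from B3LYP-D3(BJ)/def2-SVP in the gas phase, and a barrier is counted from the complex of the two partners. Splitting the climb into parts, the 20.3 kcal/mol of electronic energy to distort partner A, the 5.3 kcal/mol of electronic energy to distort partner B and the electronic interaction energy of -22.5 kcal/mol between them add up to the barrier of 3.1 kcal/mol in electronic energy above the separated molecules at B3LYP-D3(BJ)/def2-SVP in the gas phase. Judged by its distortion energy at this level, partner A is further from its resting shape than the forecaster expected. Between the ends of the path, the calculation gives a reaction energy of -32.9 kcal/mol in electronic energy between the minima at the two ends of the path at ωB97M-V/def2-TZVP//B3LYP-D3(BJ)/def2-SVP in the gas phase. That leaves the height of the saddle point, which comes out as a barrier of 16.1 kcal/mol in electronic energy above the complex of the two partners at ωB97M-V/def2-TZVP//B3LYP-D3(BJ)/def2-SVP in the gas phase. For this number, the blind forecast of 10.0 kcal/mol for the barrier in electronic energy above the complex of the two partners at ωB97M-V/def2-TZVP//B3LYP-D3(BJ)/def2-SVP in the gas phase lies 6.1 kcal/mol under the calculated value.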